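`CC[N+:7](=[CH2:2])[O-:3].FC(F)(F)[N:8]=[CH2:1]>>CC[N:7]1[CH2:2][N:8](C(F)(F)F)[CH2:1][O:3]1`

`C1CC1[N+:7](=[CH2:2])[O-:3].FC(F)(F)[N:8]=[CH2:1]>>FC(F)(F)[N:8]1[CH2:2][N:7](C2CC2)[O:3][CH2:1]1`

The pair shown is made of two reactions of a single class: each time, from left to right as drawn, a 1,3-dipolar cycloaddition of a nitrone to an imine.

Both reactions have the same imine on the left-hand side, a molecule with a double bond between the methylene carbon C1 and N8 and with the trifluoromethyl group on N8. The other molecule on that side is in each case a nitrone: the methylene carbon C2 is double bonded to N7, N7 carries a formal positive charge, and O3, single bonded to N7, carries a formal negative charge. The right-hand side of each reaction is one neutral molecule, a saturated five-membered ring with the atoms N7, C2, N8, C1 and O3 in that order around it, and with O3 bonded back to N7. Two bonds stand on the right-hand side that the left-hand side lacks: C2-N8 and O3-C1. C2-N7 drops to a single bond. N8-C1 also drops to a single bond. Both formal charges are gone. The one group that is changed is the substituent on N7: an ethyl group in the ethyl member, a cyclopropyl group in the cyclopropyl member. On both sides this group is bonded directly to N7, an atom of the C2-N7 bond, and its remaining carbons stand further off.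

Both reaction energies are defined alike: the difference between the separate, relaxed molecules of the two sides, with the left-hand side subtracted; reactants and products keep their gas-phase structures, and the solvent model is applied to these in a single-point calculation; a difference of 1.0 kcal/mol or less is too close to call; above that, the lower reaction energy is the more negative or less positive one; only the medium changes; the reaction energies stay electronic and at B3LYP-D3(BJ)/def2-SVP. In the gas phase the reaction energy of the ethyl member is -27.4 kcal/mol and that of the cyclopropyl member -29.0 kcal/mol: the cyclopropyl member is lower in reaction energy by 1.6 kcal/mol. In a conductor-like polarizable continuum model of acetonitrile the ethyl member shows a reaction energy of -22.5 kcal/mol, the cyclopropyl member one of -24.3 kcal/mol, so that the cyclopropyl member lies 1.8 kcal/mol lower. On paper, the cyclopropyl member's reaction forwards and the ethyl member's backwards add up to an exchange, whose energy is the cyclopropyl member's reaction energy less the ethyl member's. On going from the gas phase to the conductor-like model of acetonitrile the reaction energy of the ethyl member shifts by +4.9 kcal/mol, the one of the cyclopropyl member by +4.7 kcal/mol; the difference was -1.6 kcal/mol and becomes -1.8 kcal/mol: a change of 0.2 kcal/mol. From 44 reactions of this class 30 pairs were formed and counted: the median sizes are 4.7 kcal/mol for the shift of a reaction energy and 0.4 kcal/mol for the change of a difference; in eight pairs out of ten the change stays at 0.8 kcal/mol or less; of 23 pairs with a lower member in the gas phase, that member is still the lower in the conductor-like model of acetonitrile in 21, the other one in none, and the call is too close in 2; this pair is one of the pairs counted for the class. On a further pair from this class, take the difference in the conductor-like model of acetonitrile to be its value in the gas phase: within 0.8 kcal/mol of that value eight times out of ten; the ranking is kept in 21 of 23 ranked pairs; a difference changes by 0.4 kcal/mol in the median, a reaction energy on its own shifts by 4.7 kcal/mol: at least twice as much; whether the continuum model is right in itself, these counts do not say. This pair: a change of 0.2 kcal/mol in the difference, within the 0.8 kcal/mol that covers eight pairs in ten; in the gas phase as in the conductor-like model of acetonitrile, the lower reaction energy belongs to the cyclopropyl member.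

How often such an estimate holds was counted on some computed cases of the class; for further cases it may hold less often.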